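`N[C:6]1=[N:5][C:7](=O)[C:8](O)(O)N1`

The bonds of this step change within a ring of four reacting atoms at the saddle point, C6, N5, C7 and C8: `N[C:6]1=[N:5][C:7](=O)[C:8](O)(O)N1>>N[C:6]1([N:5]=[C:7]=O)N[C:8]1(O)O`. What changes in this step is this: a carbon-carbon bond forms, a carbon-carbon bond breaks, a carbon-nitrogen single bond becomes a double bond and a carbon-nitrogen double bond becomes a single bond; the class of this step holds steps that start from one molecule, taken from two public data sets and computed anew, that share one pattern of such changes with it. The sorting looks at the changing bonds and at which of them share an atom, at nothing beyond in the molecule; the members hold up to 10 non-hydrogen atoms. The reactant is a five-membered ring of C6, N5, C7, C8 and a second ring nitrogen that carries one hydrogen. C6 bears an amino group and is joined to N5 by a double bond and to the second ring nitrogen by a single bond. C7 is a carbonyl carbon, singly bonded to N5 and to C8. C8 bears two hydroxyl groups and is singly bonded to the second ring nitrogen. In the step, the C8-C7 bond breaks and the new C8-C6 bond forms. C7-N5 rises to a double bond, and C6-N5 drops to a single bond. The product holds a new three-membered ring of C6, C8 and the second ring nitrogen. On that ring, C6 carries the amino group and an isocyanate group attached through N5, with C7 doubly bonded to N5 and to its oxygen, and C8 carries the two hydroxyl groups. In this class one molecule passes through the saddle point; level, geometries and harmonic frequencies: B3LYP-D3(BJ)/def2-SVP, gas phase; both barriers count from the minimum at the reactant end of the path. A barrier with zero-point energy is the electronic barrier plus the change in the energy that vibrations retain at absolute zero. The electronic barrier of this step, 79.2 kcal/mol, becomes 76.4 kcal/mol with zero-point energy: the correction amounts to -2.8 kcal/mol. 139 steps of the class are counted: their median correction is -2.6 kcal/mol, and four of five run from -3.7 kcal/mol to -1.7 kcal/mol; this step's correction lies inside that range. A margin of 1.1 kcal/mol around the electronic barrier less 2.6 kcal/mol took in at least four in five of these steps: keep it for a further step. Applied here the rule yields 76.6 kcal/mol, the calculation 76.4 kcal/mol; that leaves 0.2 kcal/mol, which is inside the margin.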